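Which bonds change between which atoms in the step `C#[C:7][CH:2](N)[O:3][C:6](C)=O>>N[CH:2]=[O:3].C#[C:7][C:6](C)=O`, and how far is its barrier corrected, with what margin for a further step of its class?

At the saddle point the reacting atoms C2, O3, C6 and C7 form a ring of four atoms, and all the changing bonds lie in that ring. The steps of one class all share one pattern of changing bonds between the same elements; in this step a carbon-carbon bond forms, a carbon-carbon bond breaks, a carbon-oxygen bond breaks and a carbon-oxygen single bond becomes a double bond; the members are steps that start from one molecule, taken from two public data sets and computed anew. Of a structure only the changing bonds, and which of them have an atom in common, decide on membership; 10 non-hydrogen atoms is the largest member's size.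

The reactant is an acetate ester. On its alcohol side stands C2, which bears one hydrogen, an amino group, the ester oxygen O3 and the alkyne carbon C7. C7 is joined by a triple bond to a terminal carbon that carries one hydrogen. On its acid side stands the carbonyl carbon C6, which bears O3, a doubly bonded oxygen and a methyl group. In the step, C2-C7 breaks and C6-O3 breaks, C6-C7 forms, and C2-O3 rises to a double bond. The one molecule gives two. One is formamide, where C2 now bears one hydrogen, the amino group and doubly bonded O3. The other is a ketone, where C6 now bears the ethynyl group through the new bond to C7, beside its methyl group and carbonyl oxygen.

The two barriers told here count from the minimum at the reactant end of the path; in this class one molecule passes through the saddle point; all at B3LYP-D3(BJ)/def2-SVP, geometries and harmonic frequencies too, as an ideal gas at 298.15 K and 1 atm. Zero-point energy, thermal enthalpy and entropy all change on the way up; the first two changes, and minus the temperature times the third, make the electronic barrier a free energy of activation. This step's barrier goes from 59.2 kcal/mol in electronic energy to 57.4 kcal/mol in free energy: by -1.8 kcal/mol. Four in five of 101 counted steps of the class show a correction from -4.7 kcal/mol to -1.3 kcal/mol, median -2.6 kcal/mol; this step's correction lies inside that range. With 2.6 kcal/mol taken off, the electronic barrier met the barrier in free energy within 2.1 kcal/mol in at least four of five counted steps; the same serves for a further step of the class. What the median correction gives here, 56.6 kcal/mol, misses the computed 57.4 kcal/mol by 0.8 kcal/mol: inside the margin.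

How often such an estimate holds was counted on some computed cases of the class; for further cases it may hold less often.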